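Bonds to make in `COC(=O)[C:8](C)=[N+:5]=[N-:9].CC[C:3](C)=[S:6]>>CC[C@@:3]1(C)[N:9]=[N:5][C@:8](C)(C(=O)OC)[S:6]1`: C8-S6 and N9-C3, both new. Nothing is drawn as breaking outright, but C8-N5 drops to a single bond and S6-C3 drops to a single bond. The step drawn here, read from left to right, is a 1,3-dipolar cycloaddition of a diazo compound to a thiocarbonyl group.

Reading the left side: C8 carries a methyl group and the ester group and is joined to N5, which has the formal plus charge. N9, at the end of that chain, has the formal minus charge. C3 carries a methyl group and an ethyl group and is double-bonded to S6. On the right, the drawn product is a five-membered ring running C3, N9, N5, C8, S6.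

The geometries all come from B3LYP-D3(BJ)/def2-SVP: the saddle point and the minima on both sides. Every other level below is a single point on those geometries. At the saddle point the reacting atoms form a ring of five atoms, and the shape is s-trans: the oxygen of the non-reacting carbonyl group on C8 is on the side of its bond to C8 away from the double bond C8-N5.

Open questions for myself: how high is the saddle point above the two molecules, what is the reaction energy, and how far do those two numbers differ from level to level?

Convention for these notes: unless something else is named, barriers are counted from the separated molecules and given in electronic energy, in the gas phase, at B3LYP-D3(BJ)/def2-SVP. For the saddle point, the calculation gives a 2.3 kcal/mol barrier above the separated molecules, in electronic energy at B3LYP-D3(BJ)/def2-SVP in the gas phase. The ring product comes with a -26.2 kcal/mol reaction energy between the separate, relaxed molecules of the two sides, in electronic energy at B3LYP-D3(BJ)/def2-SVP in the gas phase.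

Now the single points, starting with the one that shares its basis set with the optimisation. Its numbers are an 11.8 kcal/mol barrier above the separated molecules, in electronic energy at B3LYP/def2-SVP//B3LYP-D3(BJ)/def2-SVP in the gas phase and a -15.9 kcal/mol reaction energy between the separate, relaxed molecules of the two sides, in electronic energy at B3LYP/def2-SVP//B3LYP-D3(BJ)/def2-SVP in the gas phase. Against the optimisation level, going from B3LYP-D3(BJ)/def2-SVP to B3LYP/def2-SVP//B3LYP-D3(BJ)/def2-SVP, in electronic energy in the gas phase, raises the barrier, counted from the separated molecules, by 9.5 kcal/mol.

Then come two levels that share a basis set with each other, one functional after the other. The first entry is a 5.0 kcal/mol barrier above the separated molecules, in electronic energy at PBE0-D3(BJ)/def2-TZVP//B3LYP-D3(BJ)/def2-SVP in the gas phase, beside a -29.5 kcal/mol reaction energy between the separate, relaxed molecules of the two sides, in electronic energy at PBE0-D3(BJ)/def2-TZVP//B3LYP-D3(BJ)/def2-SVP in the gas phase. As a shift, going from B3LYP-D3(BJ)/def2-SVP to PBE0-D3(BJ)/def2-TZVP//B3LYP-D3(BJ)/def2-SVP, in electronic energy in the gas phase, raises the barrier, counted from the separated molecules, by 2.7 kcal/mol. The second entry is an 8.1 kcal/mol barrier above the separated molecules, in electronic energy at M06-2X/def2-TZVP//B3LYP-D3(BJ)/def2-SVP in the gas phase, beside a -27.4 kcal/mol reaction energy between the separate, relaxed molecules of the two sides, in electronic energy at M06-2X/def2-TZVP//B3LYP-D3(BJ)/def2-SVP in the gas phase. Its shift: going from B3LYP-D3(BJ)/def2-SVP to M06-2X/def2-TZVP//B3LYP-D3(BJ)/def2-SVP, in electronic energy in the gas phase, raises the barrier, counted from the separated molecules, by 5.8 kcal/mol.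

The remaining level has a basis set of its own. Here the saddle point stands at an 8.5 kcal/mol barrier above the separated molecules, in electronic energy at ωB97X-D/6-311+G(d,p)//B3LYP-D3(BJ)/def2-SVP in the gas phase, and the step ends with a -28.4 kcal/mol reaction energy between the separate, relaxed molecules of the two sides, in electronic energy at ωB97X-D/6-311+G(d,p)//B3LYP-D3(BJ)/def2-SVP in the gas phase. For my notes on the shift, going from B3LYP-D3(BJ)/def2-SVP to ωB97X-D/6-311+G(d,p)//B3LYP-D3(BJ)/def2-SVP, in electronic energy in the gas phase, raises the barrier, counted from the separated molecules, by 6.2 kcal/mol.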